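`C(c1n[c:11]([n:8]([cH:2]1)-[c:5]1[cH:6]cc(Cl)c[c:10]1[Cl:9])-[c:4]1[cH:3]cc(Cl)cc1)(O)=O`

We start at the N8-C5 bond, which ties a dichlorophenyl ring to the imidazole nitrogen N8. Here is the whole molecule: `C(c1n[c:11]([n:8]([cH:2]1)-[c:5]1[cH:6]cc(Cl)c[c:10]1[Cl:9])-[c:4]1[cH:3]cc(Cl)cc1)(O)=O`

No bond forms or breaks: this is the passage of two linked aromatic rings through a common plane. The carboxylic acid sits on the imidazole carbon bonded to C2, away from the axis, and a chlorophenyl ring joins C11 through C4. Both geometries and energies were computed with a neural network potential, OrbMol v2. We now mark the two flanks on the board. Next to the axis, C2 bears a hydrogen, C11 bears an aryl ring, C6 bears a hydrogen and C10 bears a chlorine. At the saddle point C11 faces C6 and C2 faces C10.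

The forecaster, who saw only the drawing and the motion, began with the resting shape: the aryl on C11 and the chlorine Cl9 both pushed the turning ring toward a perpendicular stance, and conjugation across a nitrogen-aryl bond was too weak to resist. Cl9 could lean toward the small C2 side, which left the ring somewhat short of a fully perpendicular stance. The forecaster judged this flat form the easier of the two, since Cl9 faced the hydrogen on C2 and the small hydrogen on C6 faced the aryl-bearing C11. Two contacts still remained in it: Cl9 pressed against the hydrogen on C2, eased by the wide exterior angles of the five-membered ring, and the hydrogen on C6 ran into the ipso carbon C4. The forecaster reasoned that the neighbouring ring turned further and bent away, while the N8-C5 bond splayed in-plane and relieved part of the strain. The remote acid counted as a spectator. Adding a price for the chlorine contact and a smaller one for the aryl contact, the forecaster committed to a single barrier.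

Now we lay the calculation beside that forecast. The potential approximates ωB97M-V/def2-TZVPD. We track the ring planes first. The angle between the two ring planes goes from about 70° at the start to 0° in the transition structure and to about 70° at the end. On the twist at the start the forecaster named 76°, which is about 6° too wide. Next we follow the axis itself. The torsion C11-N8-C5-C10 measures 180° at the saddle. Then we write the two contacts side by side on the board. Where C11 passes C6, C4···H6 closes to 2.15 Å at the saddle. At the transition state, where C2 meets C10, H2···Cl9 is down to 2.29 Å. We also keep an eye on the neighbouring chlorophenyl ring. A turn about C11-C4 comes with the motion. We turn to the nitrogen and read off one ring-to-axis angle. The angle C2-N8-C5 passes from 125° at the start to 127° at the transition state and to 125° at the end. Now we come to the energy. Counting starts at the starting form, with gas-phase electronic energy. On that scale the passage costs a barrier of 14.6 kcal/mol. The path was traced from a single initial conformer. We hold the forecast against that figure. For the barrier the forecast came to 12.0 kcal/mol, 2.6 kcal/mol too low. The end minus the start comes to 0.0 kcal/mol, and the two count as level. We finish by marking the limit of the work on the board. Only this passage was computed, not the one that brings C11 past C10.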